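In the reaction `[OH+]=C([C:9](C(F)(F)F)=[CH2:8])/[CH:5]=[CH:7]/C(F)(F)F>>OC1=[CH:5][C@H:7](C(F)(F)F)[CH2:8][C+:9]1C(F)(F)F`, the cation on the left carries one trifluoromethyl group on C7 and another on C9. The step drawn here, read from left to right, is a Nazarov cyclisation. A proton is bonded to the ketone oxygen, and the formal positive charge stands on the oxygen. The carbonyl carbon holds two alkene arms. One arm runs from the carbonyl carbon to C9, which is double-bonded to C8, and C8 is a methylene end with two hydrogens and no other group. The other arm runs from the carbonyl carbon to C5, which bears one hydrogen and is double-bonded to C7; C7 bears one hydrogen and the trifluoromethyl group, and this double bond is drawn trans. C9 has no hydrogen: its three neighbours are the carbonyl carbon, C8 and its trifluoromethyl group. The outer ends of the two arms are C8 and C7, and these are the atoms that link up. C8-C7 forms as a new carbon-carbon single bond. In the same step C8-C9 drops to a single bond and C5-C7 drops to a single bond. The product holds a new five-membered carbon ring. In it the oxygen is a neutral hydroxyl group on a ring carbon that is double-bonded to C5, C7 is a stereocentre bearing hydrogen and the trifluoromethyl group, C8 is a ring methylene, and C9 bears the formal positive charge beside its trifluoromethyl group. Both barriers are electronic energies in the gas phase, counted from the reactant at its lowest located minimum, on geometries from B3LYP-D3(BJ)/def2-SVP. The barrier of this step: 25.7 kcal/mol at B3LYP/def2-SVP; 24.4 kcal/mol at B3LYP-D3(BJ)/def2-SVP; the move, -1.3 kcal/mol. That move has a median of -1.5 kcal/mol in its class (73 steps computed alike) and runs from -2.3 kcal/mol to -0.6 kcal/mol in eight of ten: this step lies inside that span. In eight of ten or more of these steps the class's median, added to the barrier at B3LYP/def2-SVP, gave the barrier at B3LYP-D3(BJ)/def2-SVP to within 0.9 kcal/mol: on a next step of the class computed alike allow for that much. On this step itself 25.7 kcal/mol with the median added gives 24.2 kcal/mol, 0.2 kcal/mol from the 24.4 kcal/mol at B3LYP-D3(BJ)/def2-SVP: within that allowance; with nothing added the two barriers lie 1.3 kcal/mol apart; this step is one of the 73 steps counted.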